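Problem. Consider the rearrangement `C[C:4](C)=[N:6][C:8](=[O:1])[N:5](C)O>>C[C:4](C)([N:6]=[C:8]=[O:1])[N:5](C)O`, treated at B3LYP/def2-SVP on geometries from B3LYP-D3(BJ)/def2-SVP, in the gas phase. What is the barrier, as electronic energy counted from the minimum at the reactant end of the path? And what are the lengths of N5-C4 and N5-C8 at the transition state?

Solution. What must be settled at the outset is which bonds change. In the reactant `C[C:4](C)=[N:6][C:8](=[O:1])[N:5](C)O`, N5 is attached to the carbonyl carbon C8, and N6 links C8 to C4. In the product `C[C:4](C)([N:6]=[C:8]=[O:1])[N:5](C)O`, N5 sits on C4. So N5-C4 forms and N5-C8 breaks, and the reacting atoms N5, C8, N6 and C4 close a ring of four atoms.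

What would one expect without a calculation? The forecaster reasoned that a four-center migration should be costly but not extreme. With two methyl groups on C4, the forecaster expected the new bond to stay long at the saddle point. The bond to C8 should be stretched moderately from its amide value.

What does this level give for the distances? The saddle point shows N5-C4 at 2.01 Å and N5-C8 at 1.54 Å at the transition state. On the forming bond: the forecast of 1.95 Å for N5-C4 came out 0.06 Å too short, which counts as a hit. On the breaking bond: the forecast of 1.85 Å for N5-C8 came out 0.31 Å too long.

Which motion carries the system over the top? The calculation gives a single imaginary frequency of 287i cm-1, and N5-C4 makes up 98% of the motion in the imaginary mode.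

What remains is the climb. On the energy: the blind forecast of 33.0 kcal/mol for the barrier in electronic energy above the minimum at the reactant end of the path at B3LYP/def2-SVP//B3LYP-D3(BJ)/def2-SVP in the gas phase came out 7.5 kcal/mol too low.

To sum up, the barrier is 40.5 kcal/mol in electronic energy, counted from the reactant, at B3LYP/def2-SVP in the gas phase. At the saddle point N5-C4 is 2.01 Å and N5-C8 is 1.54 Å.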